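Question: follow the endo cycloaddition of `[CH2-]/[N+](C)=C\C#N` to `C=CC1CC1` along its computed path and say where the transition state lies, how the bond changes are spread over the path, and how high the barrier is.

Answer. Begin at the reactant end, where every bond is still as drawn. The labelled reaction is `C/[N+:9]([CH2-:2])=[CH:3]/C#N.C1CC1[CH:1]=[CH2:8]>>C[N:9]1[CH2:2][CH2:8][C@@H:1](C2CC2)[C@@H:3]1C#N`. In `C/[N+:9]([CH2-:2])=[CH:3]/C#N` the nitrogen N9 carries a formal positive charge and a methyl group. On one side it is joined to the methylene carbon C2, which carries the formal negative charge. On the other side it is doubly bonded to C3, the carbon that holds the cyano group. In `C1CC1[CH:1]=[CH2:8]` the double bond runs from C1, which bears the cyclopropyl ring, to the terminal methylene carbon C8. The product `C[N:9]1[CH2:2][CH2:8][C@@H:1](C2CC2)[C@@H:3]1C#N` is a five-membered ring made of one nitrogen and four carbons, with the cyclopropyl and cyano groups on neighbouring ring carbons.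

Comparing the two sides of the equation gives the bonds at stake. C3-C1 forms, and C2-C8 forms. C1-C8 drops to a single bond, and so does C3-N9. Both formal charges are gone in the product, and the cyclopropyl ring, the cyano group and the methyl group pass through untouched.

Three things are open. Where on the path does the transition state lie? Do the bond changes come in one stage or in several? How high is the barrier?

Two conventions are needed for what follows. For the energies, unless something else is named, an energy here is an electronic energy at B3LYP-D3(BJ)/def2-SVP in the gas phase, and a barrier is counted from the complex of the two partners. For the bonding, the bond orders are of Wiberg's kind, in the IAO basis.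

Now to the path itself. The place to look is the pair of gaps between the partners, C3 to C1 and C2 to C8. In the calculation, at 1% of the stretch of the path in which the bonds change the electronic energy at B3LYP-D3(BJ)/def2-SVP in the gas phase is 2.7 kcal/mol above the complex of the two partners, with C3-C1 at 2.86 Å (bond order 0.06), C2-C8 at 2.72 Å (0.08).

Next comes the top of the energy profile. As for its place, the transition state comes at 34% of the stretch of the path in which the bonds change. Judged by how far the bond changes have come, the transition state is early.

How are the bond changes distributed over the path? Along the path the bonds change in one stage. The midpoint of each new bond can be located as well: C2-C8 is half changed at 44% of the stretch of the path in which the bonds change, and C3-C1 is half changed at 56% of that stretch.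

Beyond the midpoints, the same two carbon-carbon contacts are again the thing to watch, now on the product side of the top. The computed path shows that at 74% of the stretch of the path in which the bonds change the electronic energy at B3LYP-D3(BJ)/def2-SVP in the gas phase is 16.9 kcal/mol below the complex of the two partners, with C3-C1 at 2.09 Å (bond order 0.67), C2-C8 at 1.71 Å (0.90).

That leaves the height of the barrier. On the path's own energy surface the reaction has a 7.2 kcal/mol barrier in electronic energy above the complex of the two partners at B3LYP-D3(BJ)/def2-SVP in the gas phase. A single-point energy on the same geometries yields a 9.2 kcal/mol barrier in electronic energy above the complex of the two partners at ωB97M-V/def2-TZVP//B3LYP-D3(BJ)/def2-SVP in the gas phase.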